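Student: If a paper quotes one barrier for this cycloaddition, how far does that number depend on the level behind it?

Tutor: Start with the bonds. In `FC(F)(F)[C:6]#[N+:3][O-:5].CC(C)/[CH:8]=[CH:4]/[N+](=O)[O-]>>CC(C)[C@@H:8]1[C:6](C(F)(F)F)=[N:3][O:5][C@H:4]1[N+](=O)[O-]` two bonds form: C6-C8 is a new bond between the carbon that bears the trifluoromethyl group and the alkene carbon that bears the isopropyl group, and O5-C4 is a new bond between the oxide oxygen and the alkene carbon that bears the nitro group. The triple bond C6-N3 drops to a double bond, and the double bond C8-C4 drops to a single bond. At the saddle point the reacting atoms form a ring of five atoms.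

The saddle point and the minima on both sides were optimised at B3LYP-D3(BJ)/def2-SVP in the gas phase. Every other level is a single point on those geometries. Before any energy, the convention: barriers are counted from the separated molecules; unless something else is named they are given in electronic energy, in the gas phase, at B3LYP-D3(BJ)/def2-SVP.

What does leaving the geometry's own level do to the barrier? I take the levels by name, beginning with the closest relative. In the calculation, set against B3LYP-D3(BJ)/def2-SVP, B3LYP/6-31G(d)//B3LYP-D3(BJ)/def2-SVP raises the barrier, counted from the separated molecules, by 7.0 kcal/mol, both in electronic energy in the gas phase. Next come two levels that share a functional. For one of them, set against B3LYP-D3(BJ)/def2-SVP, M06-2X/6-31G(d)//B3LYP-D3(BJ)/def2-SVP raises the barrier, counted from the separated molecules, by 3.2 kcal/mol, both in electronic energy in the gas phase. For its partner, set against B3LYP-D3(BJ)/def2-SVP, M06-2X/6-311+G(d,p)//B3LYP-D3(BJ)/def2-SVP raises the barrier, counted from the separated molecules, by 5.0 kcal/mol, both in electronic energy in the gas phase. Two triple-zeta levels remain. Set against B3LYP-D3(BJ)/def2-SVP, PBE0-D3(BJ)/def2-TZVP//B3LYP-D3(BJ)/def2-SVP raises the barrier, counted from the separated molecules, by 3.8 kcal/mol, both in electronic energy in the gas phase. Finally, set against B3LYP-D3(BJ)/def2-SVP, ωB97X-D/def2-TZVP//B3LYP-D3(BJ)/def2-SVP raises the barrier, counted from the separated molecules, by 7.6 kcal/mol, both in electronic energy in the gas phase.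

How high, then, is the barrier itself at each level? The geometry's own level yields a 6.2 kcal/mol barrier in electronic energy above the separated molecules at B3LYP-D3(BJ)/def2-SVP in the gas phase. The single points, in the same order, begin with a 13.2 kcal/mol barrier in electronic energy above the separated molecules at B3LYP/6-31G(d)//B3LYP-D3(BJ)/def2-SVP in the gas phase. Then the calculation finds a 9.5 kcal/mol barrier in electronic energy above the separated molecules at M06-2X/6-31G(d)//B3LYP-D3(BJ)/def2-SVP in the gas phase. Its partner has an 11.3 kcal/mol barrier in electronic energy above the separated molecules at M06-2X/6-311+G(d,p)//B3LYP-D3(BJ)/def2-SVP in the gas phase. After that stands a 10.0 kcal/mol barrier in electronic energy above the separated molecules at PBE0-D3(BJ)/def2-TZVP//B3LYP-D3(BJ)/def2-SVP in the gas phase. The list closes with a 13.8 kcal/mol barrier in electronic energy above the separated molecules at ωB97X-D/def2-TZVP//B3LYP-D3(BJ)/def2-SVP in the gas phase.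

And what is released on the way to the ring product `CC(C)[C@@H]1C(C(F)(F)F)=NO[C@H]1[N+](=O)[O-]`? At the geometry's own level the computed value is a -48.2 kcal/mol reaction energy in electronic energy between the separate, relaxed molecules of the two sides at B3LYP-D3(BJ)/def2-SVP in the gas phase. The single points give a -43.0 kcal/mol reaction energy in electronic energy between the separate, relaxed molecules of the two sides at B3LYP/6-31G(d)//B3LYP-D3(BJ)/def2-SVP in the gas phase, a -59.5 kcal/mol reaction energy in electronic energy between the separate, relaxed molecules of the two sides at M06-2X/6-31G(d)//B3LYP-D3(BJ)/def2-SVP in the gas phase and a -55.8 kcal/mol reaction energy in electronic energy between the separate, relaxed molecules of the two sides at M06-2X/6-311+G(d,p)//B3LYP-D3(BJ)/def2-SVP in the gas phase. The remaining two come out as a -50.4 kcal/mol reaction energy in electronic energy between the separate, relaxed molecules of the two sides at PBE0-D3(BJ)/def2-TZVP//B3LYP-D3(BJ)/def2-SVP in the gas phase and a -49.9 kcal/mol reaction energy in electronic energy between the separate, relaxed molecules of the two sides at ωB97X-D/def2-TZVP//B3LYP-D3(BJ)/def2-SVP in the gas phase.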